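The forecaster could see the two drawn structures, the list of bonds that change, and the method to be used. It could see no energy, no distance and no geometry of the saddle point.

What do the structures say? The reactant `C=[N:6][C@:4]1(C)C[CH-:8][O+:2]=[N:5]1` is a five-membered ring. C4 carries a methyl group and the methyleneimine nitrogen N6, and it is joined to N5. N5 is drawn with a double bond to O2, which bears the positive formal charge, and O2 is joined to C8, which bears the negative one. One methylene group lies between C4 and C8. In the product `C=[N:6][CH:8]1C[C:4](C)=[N:5][O:2]1` the imine nitrogen stands on C8. C4-N6 breaks and C8-N6 forms, and C4-N5 rises to a double bond while N5-O2 drops to a single bond. The reacting atoms make a ring of four at the transition state.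

How did the forecaster picture the saddle point? The forecaster reasoned that the nitrogen would bridge the two carbons across the methylene group in a roughly symmetric way. It reasoned that an imine nitrogen moving to a carbanion could get by with stretched partial bonds, and it expected the forming bond to be somewhat the longer of the two. The forecaster judged the two partial bonds to be alike in extent, so it expected a central transition state.

How high did it expect the climb to be? The forecaster argued that the step removes the separation of charge and should release much energy. It expected a barrier below that of a shift of this kind in a neutral molecule.

What geometry does the calculation find? It locates a saddle point with a single imaginary frequency of 374i cm-1, and there it gives lengths of 1.80 Å for C8-N6 and 1.57 Å for C4-N6 at the transition state. For reference, the calculation puts C4-N6 at 1.47 Å at the reactant end of the path and C8-N6 at 1.45 Å at the product end of the path.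

How far have the bonds come? On definitions, the bond orders are of Wiberg's kind, in the IAO basis and the charges are IAO charges, at B3LYP-D3(BJ)/def2-SVP. By that count C8-N6 has made 57% of its change in bond order at the transition state, while C4-N6 has made 20% of its change in bond order. The two partial bonds are thus less alike in extent than the forecaster expected. Over both, the two forming and breaking bonds have made 39% of their change in bond order on average. The calculation also finds that along the path the bonds change in one stage.

What does the step cost? On the convention: unless something else is named, an energy here is an electronic energy at ωB97M-V/def2-TZVP on geometries from B3LYP-D3(BJ)/def2-SVP in the gas phase, and a barrier is counted from the minimum at the reactant end of the path. The calculation gives a barrier of 25.9 kcal/mol in electronic energy above the minimum at the reactant end of the path at ωB97M-V/def2-TZVP//B3LYP-D3(BJ)/def2-SVP in the gas phase. For the whole step it gives a reaction energy of -54.9 kcal/mol in electronic energy between the minima at the two ends of the path at ωB97M-V/def2-TZVP//B3LYP-D3(BJ)/def2-SVP in the gas phase.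

Now the verdicts, item by item. On the new bond: the blind forecast of 2.20 Å for C8-N6 at the transition state came out 0.40 Å too long. On the bond that is given up: the forecast of 2.02 Å for C4-N6 came out 0.45 Å too long. On the place of the saddle point along the path: the blind forecast that the transition state would be central does not hold: the saddle point is early. On the height of the climb: the blind forecast of 14.0 kcal/mol for the barrier in electronic energy above the minimum at the reactant end of the path at ωB97M-V/def2-TZVP//B3LYP-D3(BJ)/def2-SVP in the gas phase came out 11.9 kcal/mol too low.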